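Take the bonds in `[H]/[O+]=[C-:5]\[N:1]=[CH:8]/[NH:3][CH3:4]>>[H]/[N:3]=[CH:8]/[N:1]=[C:5](/O)[CH3:4]`: C4-C5 forms and C4-N3 breaks. You can read that straight off the labels. C4 is the methyl carbon; it starts on N3 and ends on C5. Four further bonds change as drawn: C8-N3 and C5-N1 rise to double bonds, and C8-N1 and the bond from C5 to oxygen drop to single bonds.

Follow the chain of the reactant atom by atom: oxygen, C5, N1, C8, N3, with the methyl group attached to N3. So the methyl group passes from N3, at one end of that chain, to C5, the atom next to the oxygen. What about the formal charges? The drawing puts a plus on the oxygen and a minus on C5. In the product both are gone: C5 bears the methyl group and a hydroxyl group, N3 keeps its hydrogen, and C8 keeps its own.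

One saddle point connects these two structures. Its geometry, and those of the minima on both sides, were optimised at B3LYP-D3(BJ)/def2-SVP. Every other level in this lecture is a single point on that set of geometries. So what do you ask? How high is this barrier, and how far does the number differ from level to level? Barriers are counted from the minimum at the reactant end of the path; unless something else is named they are given in electronic energy, in the gas phase, at B3LYP-D3(BJ)/def2-SVP.

Take the shifts ahead of the barriers themselves. What does B3LYP/def2-SVP make of this saddle point? Going from B3LYP-D3(BJ)/def2-SVP to B3LYP/def2-SVP//B3LYP-D3(BJ)/def2-SVP, in electronic energy in the gas phase, moves the barrier, counted from the minimum at the reactant end of the path, by 0.7 kcal/mol, which counts as about the same. Next, a different method and a different basis set on the same set of geometries: what does M06-2X/def2-TZVP do? Going from B3LYP-D3(BJ)/def2-SVP to M06-2X/def2-TZVP//B3LYP-D3(BJ)/def2-SVP, in electronic energy in the gas phase, raises the barrier, counted from the minimum at the reactant end of the path, by 2.8 kcal/mol. And what of ωB97M-V/def2-TZVP? Going from B3LYP-D3(BJ)/def2-SVP to ωB97M-V/def2-TZVP//B3LYP-D3(BJ)/def2-SVP, in electronic energy in the gas phase, raises the barrier, counted from the minimum at the reactant end of the path, by 1.4 kcal/mol.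

Now for the heights, in the same order of levels, with the geometry's own level at the head. On the geometries optimised at B3LYP-D3(BJ)/def2-SVP, the saddle point's and those of the minima on both sides, the barrier in electronic energy above the minimum at the reactant end of the path in the gas phase comes to 51.9 kcal/mol at B3LYP-D3(BJ)/def2-SVP, 52.6 kcal/mol at B3LYP/def2-SVP, 54.7 kcal/mol at M06-2X/def2-TZVP and 53.3 kcal/mol at ωB97M-V/def2-TZVP.

You can put the same question to the other end of the path: what separates the two minima, once the methyl group sits on C5? The calculation has a -42.4 kcal/mol reaction energy in electronic energy between the minima at the two ends of the path at B3LYP-D3(BJ)/def2-SVP in the gas phase. Next comes a -42.2 kcal/mol reaction energy in electronic energy between the minima at the two ends of the path at B3LYP/def2-SVP//B3LYP-D3(BJ)/def2-SVP in the gas phase. Then stands a -44.7 kcal/mol reaction energy in electronic energy between the minima at the two ends of the path at M06-2X/def2-TZVP//B3LYP-D3(BJ)/def2-SVP in the gas phase, and then a -45.3 kcal/mol reaction energy in electronic energy between the minima at the two ends of the path at ωB97M-V/def2-TZVP//B3LYP-D3(BJ)/def2-SVP in the gas phase.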